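What do the drawn structures say before any energy is asked for? In `CC(=O)[N-:6][N+:4](C)=[CH2:2]` the methylene carbon C2 is double-bonded to N4, which carries a methyl group and the formal positive charge. N4 is bonded to N6, which carries the formal negative charge and an acetyl group. In `C[C:9](C#N)=[CH2:1]` the methylene carbon C1 is double-bonded to C9, and C9 holds a methyl group and a cyano group.

The product is `CC(=O)[N:6]1[N:4](C)[CH2:2][C@@:9](C)(C#N)[CH2:1]1`. Two bonds form: C2-C9 is a new bond, and N6-C1 is a new bond. C2-N4 drops to a single bond, and C9-C1 drops to a single bond. The ring drawn in the product has five members: two nitrogens and three carbons. C9 ends up with four different neighbours, so it is a stereocentre. The saddle point located for this step is the exo one.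

A sceptic now has to ask what a barrier for this step means. At which level were the structures found, and from where is the climb counted? On that point, what follows is electronic energy at B3LYP-D3(BJ)/def2-SVP in the gas phase wherever nothing else is named, with each barrier counted from the separated molecules. The saddle point and the minima on both sides were optimised there, and every other level is a single point on those structures.

How high is the barrier at the geometry's own level, and what do the other two levels give on the same set of structures? In the calculation, the barrier in electronic energy above the separated molecules in the gas phase, always with the saddle point and the minima on both sides as optimised at B3LYP-D3(BJ)/def2-SVP, comes to 5.2 kcal/mol at B3LYP-D3(BJ)/def2-SVP, 14.6 kcal/mol at B3LYP/def2-SVP and 10.7 kcal/mol at M06-2X/def2-TZVP.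

What about the energy of the whole reaction? The geometry's own level yields a reaction energy of -43.8 kcal/mol in electronic energy between the separate, relaxed molecules of the two sides at B3LYP-D3(BJ)/def2-SVP in the gas phase. With the dispersion term left out, the result is a reaction energy of -34.8 kcal/mol in electronic energy between the separate, relaxed molecules of the two sides at B3LYP/def2-SVP//B3LYP-D3(BJ)/def2-SVP in the gas phase. The third level returns a reaction energy of -44.2 kcal/mol in electronic energy between the separate, relaxed molecules of the two sides at M06-2X/def2-TZVP//B3LYP-D3(BJ)/def2-SVP in the gas phase.

What remains is the size of each shift of the barrier against the geometry's own level. What does the dispersion term do by itself? The computed answer is that at B3LYP-D3(BJ)/def2-SVP, in electronic energy, the D3(BJ) dispersion term lowers the barrier, counted from the separated molecules, by 9.5 kcal/mol. And what does the change to the third level do? Here going from B3LYP-D3(BJ)/def2-SVP to M06-2X/def2-TZVP//B3LYP-D3(BJ)/def2-SVP, in electronic energy in the gas phase, raises the barrier, counted from the separated molecules, by 5.5 kcal/mol.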